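`CO[C:3](=[CH2:5])[CH2:4][O:1][S@:8](=O)C(C)(C)C`

Start with the groups on the reacting atoms. C3 carries a methoxy group and is joined by a double bond to C5, a methylene end. On its other side C3 is bound to C4, a second methylene carbon, which holds O1. O1 links C4 to S8, and S8 carries a further oxygen and a tert-butyl group.

The step as drawn is `CO[C:3](=[CH2:5])[CH2:4][O:1][S@:8](=O)C(C)(C)C>>CO[C:3]([CH2:5][S:8](=O)(C(C)(C)C)=[O:1])=[CH2:4]`.

The step drawn here, read from left to right, is a [2,3] rearrangement of an allyl sulfinate to an allyl sulfone.

What changes between the two structures? C5-S8 forms and C4-O1 breaks. C3-C4 rises to a double bond, C5-C3 drops to a single bond, and O1-S8 gains double-bond character. At the transition state the reacting atoms form a ring of five atoms. The sulfur thus ends up bound to the carbon at the far end of the alkene, and the methoxy group stays on C3.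

How high is the saddle point between these two structures? A height needs a setting. For the count that comes next, the setting, unless another is named: electronic energy, ωB97M-V/def2-TZVP//B3LYP-D3(BJ)/def2-SVP, the gas phase, with a barrier measured from the reactant at its lowest located minimum. In the calculation, the saddle point carries a barrier of 40.2 kcal/mol at ωB97M-V/def2-TZVP//B3LYP-D3(BJ)/def2-SVP in the gas phase, in electronic energy, above the reactant at its lowest located minimum.

From where is that climb counted? One start is the one just used. The other is the minimum at the reactant end of the path itself. Counted from there, the calculation has a barrier of 40.2 kcal/mol at ωB97M-V/def2-TZVP//B3LYP-D3(BJ)/def2-SVP in the gas phase, in electronic energy, above the minimum at the reactant end of the path.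

What becomes of the height when the structures stay and the method of the energy changes? Level after level on the same structures (the saddle point and the minima on both sides, from B3LYP-D3(BJ)/def2-SVP), the barrier in electronic energy above the reactant at its lowest located minimum in the gas phase reads 36.8 kcal/mol at B3LYP-D3(BJ)/def2-SVP, 46.1 kcal/mol at M06-2X/6-31G(d), 33.4 kcal/mol at PBE0-D3(BJ)/def2-TZVP, 44.4 kcal/mol at ωB97X-D/def2-SVP and 40.2 kcal/mol at ωB97M-V/def2-TZVP.

How does each of these stand against the level of the geometries? Going from B3LYP-D3(BJ)/def2-SVP to M06-2X/6-31G(d)//B3LYP-D3(BJ)/def2-SVP, in electronic energy in the gas phase, raises the barrier, counted from the reactant at its lowest located minimum, by 9.3 kcal/mol. In the same comparison, going from B3LYP-D3(BJ)/def2-SVP to ωB97X-D/def2-SVP//B3LYP-D3(BJ)/def2-SVP, in electronic energy in the gas phase, raises the barrier, counted from the reactant at its lowest located minimum, by 7.6 kcal/mol. The third case reads in the opposite sense: going from B3LYP-D3(BJ)/def2-SVP to PBE0-D3(BJ)/def2-TZVP//B3LYP-D3(BJ)/def2-SVP, in electronic energy in the gas phase, lowers the barrier, counted from the reactant at its lowest located minimum, by 3.4 kcal/mol.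

Where does the step lead, once the sulfone has formed? The step has a 7.1 kcal/mol reaction energy at B3LYP-D3(BJ)/def2-SVP in the gas phase, in electronic energy, between the minima at the two ends of the path. It also has a -5.5 kcal/mol reaction energy at ωB97M-V/def2-TZVP//B3LYP-D3(BJ)/def2-SVP in the gas phase, in electronic energy, between the minima at the two ends of the path.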